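`Cl/[CH:7]=[CH:6]/[CH:3]=[CH2:4].CC(=O)/[CH:8]=[CH:5]/C(F)(F)F>>CC(=O)[C@H:8]1[CH2:4][CH:3]=[CH:6][C@H:7](Cl)[C@@H:5]1C(F)(F)F`

`O=[N+]([O-])/[CH:7]=[CH:6]/[CH:3]=[CH2:4].CC(=O)/[CH:8]=[CH:5]/C(F)(F)F>>CC(=O)[C@H:8]1[CH2:4][CH:3]=[CH:6][C@H:7]([N+](=O)[O-])[C@@H:5]1C(F)(F)F`

The two reactions shown share their class: either one, taken from left to right as drawn, is a Diels-Alder reaction.

Same in both reactions: the left-hand partner with the double bond C8-C5, which has the acetyl group on C8 and the trifluoromethyl group on C5. Beside it stands a chain of four carbons, C4, C3, C6 and C7, drawn with double bonds C4-C3 and C6-C7, and C4 is a methylene end. The right-hand side of each reaction is one molecule, built on a six-membered ring that runs C8, C4, C3, C6, C7, C5 and back to C8.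

Two bonds are new on the right. C4-C8 forms, joining the methylene end of the chain to the carbon with the acetyl group. C7-C5 forms, joining the other end of the chain to the carbon with the trifluoromethyl group. No bond is gone altogether, but three double bonds are: C4-C3 drops to a single bond, C6-C7 drops to a single bond, and C8-C5 drops to a single bond. C3-C6 rises to a double bond.

The one changed group sits on C7: a chlorine atom in the chloro member, a nitro group bonded through its nitrogen in the nitro member. That puts it directly on an atom whose bonds change, on both sides. On the left C7 is the chain end, double-bonded to C6. On the right C7 is a ring carbon, singly bonded to C6 and to C5.

Right-hand side less left-hand side, taken between the separate, relaxed molecules of the two sides: that is either member's reaction energy; a difference of 1.0 kcal/mol or less is too close to call; above that, the lower reaction energy is the more negative or less positive one; the four numbers rest on the structures optimised at B3LYP-D3(BJ)/def2-SVP, on which the harmonic frequencies are computed at the same level; neither the level nor the medium changes: each number is a reaction energy at B3LYP-D3(BJ)/def2-SVP in the gas phase; in the free energies the temperature is 298.15 K and each molecule is an ideal gas at 1 atm; a product that is one molecule has less free motion than the two reactants had, and only the free energy counts that loss of entropy.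

The chloro member has a reaction energy of -47.6 kcal/mol in electronic energy, the nitro member one of -45.6 kcal/mol: the chloro member is lower in reaction energy by 2.0 kcal/mol.

In free energy the reaction energy of the chloro member is -27.1 kcal/mol and that of the nitro member -25.3 kcal/mol: a difference of 1.8 kcal/mol, and the chloro member lies lower.

On paper, the nitro member's reaction forwards and the chloro member's backwards add up to an exchange, whose energy is the nitro member's reaction energy less the chloro member's.

The shifts from electronic energy to free energy are +20.5 kcal/mol (the chloro member) and +20.3 kcal/mol (the nitro member); the difference was +2.0 kcal/mol and becomes +1.8 kcal/mol: a change of 0.2 kcal/mol.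

Within the class (3,577 counted pairs from 3,821 reactions), by size, reaction energies shift by 18.9 kcal/mol in the median and differences change by 0.4 kcal/mol; eight in ten differences change by no more than 0.8 kcal/mol; 2,301 pairs can be ranked in electronic energy, and in free energy the ranking is unchanged in 2,071, reversed in none and lost, as too close, in 230; that count includes this pair.

For one more pair from the class, the difference in electronic energy serves as the estimate in free energy, to within 0.8 kcal/mol eight times out of ten; of the 2,301 ranked pairs the ranking survives in 2,071; the 0.4 kcal/mol of a difference compares with 18.9 kcal/mol for a reaction energy on its own: at least double; the accuracy of the harmonic treatment is not what these counts test.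

In this pair the difference changes by 0.2 kcal/mol, within the rule's 0.8 kcal/mol; the chloro member stays the lower member, in electronic energy and in free energy.

How often such an estimate holds was counted on some computed cases of the class; for further cases it may hold less often.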